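Read the drawn reaction for what sits on the reacting atoms: `C1(c2ccccc2C(C=C1Nc1ccc(cc1)OC[C:3]#[CH:6])=O)=O.c1(F)ccc(C[N:8]=[N+:7]=[N-:4])cc1>>O=C1c2ccccc2C(=O)C(Nc2ccc(OC[c:3]3[n:4][n:7][n:8](Cc4ccc(F)cc4)[cH:6]3)cc2)=C1`. The alkyne carbon C6 carries only its hydrogen. Its neighbour C3 carries a methylene group, and that methylene is bonded to the ether oxygen on an aryl ring. The nitrogen at the opposite position of that ring joins the quinone ring. On the azide, N8 carries the methylene of the fluorobenzyl group, N7 is the central nitrogen and N4 is the terminal one.

The reaction is a cycloaddition of an azide to a terminal alkyne that gives the 1,4-triazole. The bonds that form are C6-N8 and C3-N4. The product has a new five-membered ring.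

What could be judged from these drawings? The forecaster saw the drawings, the bonds that change, the method and what was asked, and no number. The forecaster judged the alkyne essentially unactivated. It reasoned that the nearby oxygen would withdraw only slightly, and that the quinone unit would be too remote to affect the reacting atoms. It thought the fluorobenzyl group would act as a simple alkyl-like substituent. The forecaster expected a barrier close to that of a small alkyl azide adding to a simple alkyne, with bending of the two partners as the main cost. The forecaster reasoned that C6 would be unhindered, and that N8 would carry the larger coefficient in the azide's highest occupied orbital. It expected C6-N8 to be a little shorter than C3-N4 at the transition state.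

How far apart are the reacting atoms at the saddle point? The optimised structure shows a C6-N8 separation of 2.11 Å and C3-N4 at 2.19 Å at the transition state. The guess of 2.12 Å for C6-N8 ended up 0.01 Å too long. For the other forming bond, the forecast of 2.24 Å for C3-N4 came out 0.05 Å too long.

Next come the bond orders, and GFN2-xTB supplied both the charges and the Wiberg bond orders. The new bonds appear as C6-N8 with a bond order of 0.26 at the transition state and C3-N4 with a bond order of 0.25. The alkyne unit shows C6-C3 with a bond order of 2.60. The azide chain has N8-N7 with a bond order of 1.47 and N7-N4 with a bond order of 2.10.

What is the barrier, and where does the step finish?

The neural network potential OrbMol v2 yielded both geometries and energies. The potential approximates ωB97M-V/def2-TZVPD. Energies and geometries both include a correction from a small network trained on related steps at the potential's target DFT level. Barriers are counted from the two partners' complex, as gas-phase electronic energy. The calculation puts this step at a 22.1 kcal/mol barrier. The blind guess of 22.0 kcal/mol for the barrier proved 0.1 kcal/mol too low. On the product side stands a -73.2 kcal/mol reaction energy between the path's two minima. A single conformer and arrangement of the partners was followed, and a lower one may exist.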